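Take the step as drawn, and start with what sits on the reacting atoms: `CC(C)C[C@@H]1C[C@H:8]2[N:7]=[N:6][C@@H:1]1[CH:2]=[N:9]2>>CC(C)C[C@@H]1C[CH:8]=[N:9][CH:2]=[CH:1]1.[N:6]#[N:7]`. As drawn, from left to right, this step is a retro-Diels-Alder loss of dinitrogen from the bicyclic adduct of an azine and an alkene. What do C1 and C8 carry? They are the two bridgehead carbons of the bicycle, and each bears one hydrogen. Next to C1 stands the ring carbon with the isobutyl group; next to C8 stands a methylene carbon. What joins the two bridgeheads? You can count three bridges of two atoms each: N6 and N7, linked by a double bond; C2 and N9, also linked by a double bond; and the methylene carbon with the isobutyl-bearing carbon. Which bonds must break? Two of them, C1-N6 and N7-C8. Both nitrogens of the first bridge leave as dinitrogen, `[N:6]#[N:7]`, and N6-N7 rises to a triple bond. What is new in the six-membered ring left behind, `CC(C)C[C@H]1[CH:1]=[CH:2][N:9]=[CH:8]C1`? C1-C2 rises to a double bond, C8-N9 rises to a double bond, and N9-C2 drops to a single bond. On geometries from B3LYP-D3(BJ)/def2-SVP throughout: electronic energies in the gas phase, with barriers from the reactant at its lowest located minimum. From B3LYP-D3(BJ)/def2-SVP to ωB97M-V/def2-TZVP this step's barrier goes from 7.9 kcal/mol to 11.5 kcal/mol: by +3.6 kcal/mol. Its class, 376 steps computed alike, has a median of +3.3 kcal/mol for that change, with eight of ten from +2.8 kcal/mol to +3.8 kcal/mol: this step lies inside that span. What carries over to a next step computed alike is the barrier at B3LYP-D3(BJ)/def2-SVP plus the class's median, with an allowance of 0.5 kcal/mol, as an estimate of the barrier at ωB97M-V/def2-TZVP: the sum lay that near in eight of ten or more of the steps counted. Taken as it is, this step's barrier at B3LYP-D3(BJ)/def2-SVP misses the one at ωB97M-V/def2-TZVP by 3.6 kcal/mol; the class's median added gives a sum of 11.2 kcal/mol, 0.3 kcal/mol away: within the allowance. This step belongs to the 376 steps counted.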